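`[CH2:1]=[O+:5][O-:7].COC(=O)[C:2](F)=[CH2:3]>>COC(=O)[C@@:2]1(F)[O:7][O:5][CH2:1][CH2:3]1`

`[CH2:1]=[O+:5][O-:7].COC(=O)[C:2](Cl)=[CH2:3]>>COC(=O)[C@:2]1(Cl)[O:7][O:5][CH2:1][CH2:3]1`

The pair shown is made of two reactions of a single class: each time, from left to right as drawn, a 1,3-dipolar cycloaddition of a carbonyl oxide to an alkene.

The fluoro member and the chloro member share one carbonyl oxide on the left-hand side: the methylene carbon C1 is double-bonded to the central oxygen O5, which carries the positive formal charge, and O5 is bonded to the terminal oxygen O7, which carries the negative one. Beside it stands in each case an alkene whose methylene end is C3 and whose other carbon, C2, bears a methoxycarbonyl group. The right-hand side of each reaction is a single molecule with a five-membered ring and no formal charges. The ring runs through C2, O7, O5, C1 and C3. This side has two bonds that the left-hand side lacks, C1-C3 and O7-C2. The double bond C1-O5 drops to a single bond, and the double bond C3-C2 drops to a single bond. The one group that is changed is the halogen: a fluorine atom in the fluoro member, a chlorine atom in the chloro member. On the left-hand side it sits on the alkene carbon C2, directly on an atom whose bonds change. On the right-hand side it sits on that atom again, now a ring carbon bonded to O7 and C3.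

Reactants and products keep the structures optimised at B3LYP-D3(BJ)/def2-SVP, at whichever level their energy is computed; right-hand side less left-hand side, taken between the separate, relaxed molecules of the two sides: that is either member's reaction energy; the reaction energies compared are electronic ones, for the gas phase; lower means more negative or less positive, and a lower member is named only where the two differ by more than 1.0 kcal/mol.

Taken at B3LYP/def2-SVP, the reaction energy is -67.3 kcal/mol in the fluoro member's case and -62.4 kcal/mol in the chloro member's; the two differ by 4.9 kcal/mol, with the fluoro member the lower.

The fluoro member has a reaction energy of -71.4 kcal/mol at B3LYP-D3(BJ)/def2-SVP, the chloro member one of -67.2 kcal/mol: a difference of 4.2 kcal/mol, and the fluoro member lies lower.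

On paper, the chloro member's reaction forwards and the fluoro member's backwards add up to an exchange, whose energy is the chloro member's reaction energy less the fluoro member's.

The fluoro member's reaction energy shifts by -4.1 kcal/mol between B3LYP/def2-SVP and B3LYP-D3(BJ)/def2-SVP; the chloro member's shifts by -4.8 kcal/mol; the difference between the two changes by 0.7 kcal/mol, from +4.9 kcal/mol to +4.2 kcal/mol.

For this class the count runs over 196 pairs, which draw on 175 reactions: 0.3 kcal/mol is the median size of a difference's change, 5.0 kcal/mol that of a reaction energy's shift; in eight pairs out of ten the change is 0.7 kcal/mol or less; 127 pairs can be ranked at B3LYP/def2-SVP, and at B3LYP-D3(BJ)/def2-SVP the ranking is unchanged in 123, reversed in none and lost, as too close, in 4; this pair is one of the pairs counted for the class.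

On a further pair from this class, the difference at B3LYP/def2-SVP serves as the estimate at B3LYP-D3(BJ)/def2-SVP, to within 0.7 kcal/mol eight times out of ten; of the 127 ranked pairs the ranking survives in 123; single reaction energies are shifted at least twice as much, 5.0 kcal/mol against 0.3 kcal/mol in the median; agreement between the two settings is counted; the accuracy of either level is a separate matter.

This pair's own difference changes by 0.7 kcal/mol between the two settings, within the rule's 0.7 kcal/mol; and the fluoro member keeps the lower reaction energy from B3LYP/def2-SVP to B3LYP-D3(BJ)/def2-SVP.

How often such an estimate holds was counted on some computed cases of the class; for further cases it may hold less often.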